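Look at what sits on the reacting atoms in `COC(=O)C[C-:2]([N+:10]#[C:9]C)[CH:1]=[C:3](C)[CH3:4]>>COC(=O)C[C:2](/[N:10]=[CH:9]/C)=[CH:1]/[C:3](C)=[CH2:4]`. On the left, C2 carries a formal negative charge, and you find three groups on it: a methylene group leading to the methyl ester, the vinyl carbon C1, and N10, which carries a formal positive charge. N10 is triply bonded to C9, and C9 bears a methyl group. C1 is double bonded to C3, and C3 carries two methyl groups. C4 is the carbon of one of them, and H4 is one of its hydrogens. Now trace the chain C4, C3, C1, C2, N10, C9. It has six atoms, so H4 travels from one end of that chain to the other. On the right, the former H4 sits on C9, C9 is double bonded to N10, and the formal charges are gone.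

The step drawn here, read from left to right, is a [1,6] shift of hydrogen from a methyl group, cis to the dipole on the far carbon of the vinyl group, to the nitrile carbon of a C-vinyl nitrile ylide, giving a 2-azatriene.

You can write the bond changes straight from the drawing. H4-C4 breaks and H4-C9 forms. C4-C3 rises to a double bond, C1-C2 rises to a double bond, and C3-C1 drops to a single bond. The methylene group, the ester group and the methyl group on C9 are drawn alike on both sides.

You will want two conventions in hand now. Unless something else is named, barriers are counted from the minimum at the reactant end of the path and given in electronic energy, in the gas phase, at B3LYP-D3(BJ)/def2-SVP. Also, by bond order is meant the Wiberg bond order in the IAO basis, by charge the IAO charge.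

Follow the path with me. The path runs in one stage. Put your eye on H4, C4 and C9. In the calculation, 4% into the stretch of the path in which the bonds change, the electronic energy at B3LYP-D3(BJ)/def2-SVP in the gas phase stands at 4.5 kcal/mol above the minimum at the reactant end of the path; H4-C9 is 2.09 Å long (bond order 0.05), H4-C4 is 1.11 Å long (0.89).

Where does the transition state lie? 60% of the stretch of the path in which the bonds change lies before the transition state.

And how do you rate it by its bond changes? Judged by how far the bond changes have come at the transition state, 44% on average (under 40% early, over 60% late), the transition state is central; the per cent of the stretch says where it lies on the way, which is another measure.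

How high does it stand? The calculation finds a barrier that comes to 11.4 kcal/mol above the minimum at the reactant end of the path, in electronic energy at B3LYP-D3(BJ)/def2-SVP in the gas phase. Beside it stands a barrier that comes to 14.4 kcal/mol above the minimum at the reactant end of the path, in electronic energy at ωB97M-V/def2-TZVP//B3LYP-D3(BJ)/def2-SVP in the gas phase.

And how do H4-C4 and H4-C9 stand beyond the transition state? On the computed path, 99% into the stretch of the path in which the bonds change, the electronic energy at B3LYP-D3(BJ)/def2-SVP in the gas phase stands at 4.0 kcal/mol below the minimum at the reactant end of the path; H4-C9 is 1.10 Å long (bond order 0.87), H4-C4 is 2.01 Å long (0.04). At 99% of that stretch the path is not yet at its end: the energy there lies 13.8 kcal/mol above the minimum at the product end of the path. The step as drawn has a reaction energy of -17.8 kcal/mol between the minima at the two ends of the path, in electronic energy at B3LYP-D3(BJ)/def2-SVP in the gas phase.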